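The forecaster thought of a very weak dipole on seeing `[N-:9]=[N+:2]=[O:4].C/[CH:3]=[CH:1]\C1OCCO1>>C[C@H:3]1[O:4][N:2]=[N:9][C@H:1]1C1OCCO1`.

I read the drawing before anything else. The step drawn here, read from left to right, is a 1,3-dipolar cycloaddition of nitrous oxide to an alkene. Partner A is `[N-:9]=[N+:2]=[O:4]`, which bears N2, O4 and N9, and partner B is `C/[CH:3]=[CH:1]\C1OCCO1`, which bears C1 and C3. Two bonds must form: O4-C3 and N9-C1. C3-C1 drops to a single bond. O4-N2 drops to a single bond as well. C3 carries the methyl group. C1 carries the dioxolane ring. The product holds a five-membered ring of O4, N2, N9, C1 and C3.

I start with the climb as the forecaster pictured it. The forecaster reasoned that the terminal atoms of the dipole would be poorly polarizable. It reasoned that the frontier orbitals of the dipole would lie apart from those of a simple alkyl alkene. The forecaster judged that the new ring would repay the effort poorly, with weak oxygen-nitrogen and nitrogen-nitrogen links. The forecaster assumed that the complex of the two partners would lie close to the separated molecules in free energy. It reasoned that the cost of organising the two fragments should still be paid at the transition state. The forecaster concluded that the climb would be a hard one.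

I go on to the lengths. The forecaster reasoned, probably mistakenly, that N9 would be the nucleophilic end of the dipole, with the larger orbital coefficient; in nitrous oxide that end is usually taken to be the oxygen. It thought that the two oxygens of the ring on C1 would make C1 the more electrophilic alkene carbon, probably also a mistake, as their pull should leave C3 the more electrophilic one. It supposed that the methyl group should make C3 the more electron-rich carbon, with O4 as its partner, but this too is probably mistaken, as a methyl group pushes π density toward the far carbon, C1. The forecaster expected the O4-C3 distance to be noticeably longer than the N9-C1 distance at the transition state.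

One more question remains, the look of that transition state. The forecaster assumed a weakly exergonic step at best, with a hard climb. It concluded that the transition state would be central, roughly midway in bond formation.

Now I turn to the calculation, geometry first and energy at the end. The path runs in one stage. The saddle point carries a single imaginary frequency of 444i cm-1. In that mode, O4-C3 makes up 46% of the stretching of the two forming bonds in the imaginary mode, and N9-C1 makes up 54% of the stretching of the two forming bonds in the imaginary mode.

The optimised structure has an O4-C3 distance of 2.11 Å at the transition state. The forecast of 2.35 Å for O4-C3 came out 0.24 Å too long.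

Next comes an N9-C1 distance of 2.03 Å. The forecast of 2.05 Å for N9-C1 came out 0.02 Å too long, which counts as a hit.

I need the electrons now. Bond orders are Wiberg bond orders in the IAO basis and charges are IAO charges, at B3LYP-D3(BJ)/def2-SVP. The new contacts stand at O4-C3 with a bond order of 0.31 at the transition state and N9-C1 with a bond order of 0.42. Among the older bonds I find C3-C1 with a bond order of 1.47 and N9-N2 with a bond order of 2.09.

How far have the new bonds come? O4-C3 has covered 35% of the way to its product bond order, and N9-C1 has covered 43% of the way to its product bond order. On average the two forming bonds stand at 39% of their change in bond order. The pair comes with a synchronicity of 0.89 at the transition state. The blind forecast that the transition state would be central does not hold: this is an early transition state.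

Where does the charge go? Partner B has given up 0.17 e of charge at the transition state, and partner A has taken up 0.17 e of charge at the transition state. For the orbitals, the gap from the HOMO of partner B to the LUMO of partner A at B3LYP-D3(BJ)/def2-SVP, 6.4 eV, is smaller than the gap from the HOMO of partner A to the LUMO of partner B at B3LYP-D3(BJ)/def2-SVP, 9.5 eV.

Energy is all I have left. Unless something else is named, barriers are counted from the complex of the two partners and given in free energy (harmonic, 1 atm), in the gas phase, at ωB97M-V/def2-TZVP//B3LYP-D3(BJ)/def2-SVP. The path as a whole comes with a reaction energy of -4.1 kcal/mol in free energy (harmonic, 1 atm) between the minima at the two ends of the path at ωB97M-V/def2-TZVP//B3LYP-D3(BJ)/def2-SVP in the gas phase. I take the saddle point last. On the geometries optimised at B3LYP-D3(BJ)/def2-SVP, the saddle point's and those of the minima on both sides, the barrier in free energy (harmonic, 1 atm) above the complex of the two partners in the gas phase comes to 30.5 kcal/mol at B3LYP-D3(BJ)/def2-SVP, 28.4 kcal/mol at B3LYP-D3(BJ)/6-31G(d), 37.8 kcal/mol at M06-2X/def2-TZVP, 32.3 kcal/mol at PBE0-D3(BJ)/def2-TZVP and 35.2 kcal/mol at ωB97M-V/def2-TZVP. The blind forecast of 32.0 kcal/mol for the barrier in free energy (harmonic, 1 atm) above the complex of the two partners at ωB97M-V/def2-TZVP//B3LYP-D3(BJ)/def2-SVP in the gas phase came out 3.2 kcal/mol too low.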